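`c1csc([C:3]#[N+:6][O-:8])c1.N#CC[CH:7]=[CH2:2]`

Let us start with what the drawing hands us. On one partner, C3 carries a thiophene ring, joined through the ring carbon next to sulfur. C3 is bonded to N6, which bears a formal positive charge, and N6 is bonded to O8, which bears a formal negative charge. On the other partner, C2 is a bare methylene end of a carbon-carbon double bond, and its neighbour C7 carries a methylene group that ends in the cyano group.

Here is the step as drawn: `c1csc([C:3]#[N+:6][O-:8])c1.N#CC[CH:7]=[CH2:2]>>N#CC[C@@H:7]1[C:3](c2cccs2)=[N:6][O:8][CH2:2]1`. As drawn, from left to right, this step is a 1,3-dipolar cycloaddition of a nitrile oxide to an alkene.

Reading the two sides, C3-C7 forms and O8-C2 forms. C7-C2 drops to a single bond, and C3-N6 is drawn triple on the left and double on the right. The product holds a five-membered ring running through C7, C3, N6, O8 and C2.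

So how high is the saddle point between these two ends? From which starting point do we count it? And what becomes of that number when we keep the structures and change the method, or surround them with a medium?

The setting, unless another is named: electronic energy, ωB97M-V/def2-TZVP//B3LYP-D3(BJ)/def2-SVP, the gas phase, with a barrier measured from the separated molecules. For our saddle point, the calculation finds a 14.3 kcal/mol barrier in electronic energy above the separated molecules at ωB97M-V/def2-TZVP//B3LYP-D3(BJ)/def2-SVP in the gas phase.

The two molecules can also meet and form a complex, and that minimum is a second place to start from. From the complex, the same saddle point carries an 18.4 kcal/mol barrier in electronic energy above the complex of the two partners at ωB97M-V/def2-TZVP//B3LYP-D3(BJ)/def2-SVP in the gas phase.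

How far apart do these two zeros lie at the level that produced the geometries? Counted from the complex of the two partners the barrier in electronic energy at B3LYP-D3(BJ)/def2-SVP in the gas phase is 5.7 kcal/mol higher than counted from the separated molecules. The depth of the complex is no sharp number here: in a double-zeta basis close partners borrow each other's basis functions, and that lowers both the complex and the transition state by a few kcal/mol against the separated molecules.

Now we turn to the second choice, the method. We hold the structures still and change only the way their energies are evaluated. Keeping the structures of the saddle point and of the minima on both sides as B3LYP-D3(BJ)/def2-SVP gave them, the barrier in electronic energy above the separated molecules in the gas phase is 9.9 kcal/mol at B3LYP-D3(BJ)/def2-SVP, 17.3 kcal/mol at B3LYP/6-31G(d), 7.8 kcal/mol at B3LYP-D3(BJ)/6-31G(d), 13.9 kcal/mol at ωB97X-D/def2-SVP and 14.3 kcal/mol at ωB97M-V/def2-TZVP.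

Let us walk through those comparisons one at a time. The first is this: set against B3LYP-D3(BJ)/def2-SVP, B3LYP/6-31G(d)//B3LYP-D3(BJ)/def2-SVP raises the barrier, counted from the separated molecules, by 7.4 kcal/mol; both barriers are in electronic energy in the gas phase. Next, set against B3LYP-D3(BJ)/def2-SVP, B3LYP-D3(BJ)/6-31G(d)//B3LYP-D3(BJ)/def2-SVP lowers the barrier, counted from the separated molecules, by 2.1 kcal/mol; both barriers are in electronic energy in the gas phase. For the third comparison, set against B3LYP-D3(BJ)/def2-SVP, ωB97X-D/def2-SVP//B3LYP-D3(BJ)/def2-SVP raises the barrier, counted from the separated molecules, by 4.0 kcal/mol; both barriers are in electronic energy in the gas phase.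

What happens when we surround the same structures with a continuum medium? For acetonitrile, the barrier, counted from the separated molecules, rises by 1.3 kcal/mol on the way from the gas phase into a conductor-like polarizable continuum model of acetonitrile, at B3LYP-D3(BJ)/def2-SVP, in electronic energy. With the second model of that medium, the barrier, counted from the separated molecules, rises by 1.1 kcal/mol on the way from the gas phase into the SMD (solvation model based on density) continuum model of acetonitrile, at B3LYP-D3(BJ)/def2-SVP, in electronic energy. We turn to toluene. There, the barrier, counted from the separated molecules, moves by 0.6 kcal/mol on the way from the gas phase into a conductor-like polarizable continuum model of toluene, at B3LYP-D3(BJ)/def2-SVP, in electronic energy: the two values count as about the same. With its second model, the barrier, counted from the separated molecules, rises by 1.5 kcal/mol on the way from the gas phase into the SMD (solvation model based on density) continuum model of toluene, at B3LYP-D3(BJ)/def2-SVP, in electronic energy.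

Where does the step lead? The path closes with a reaction energy that comes to -36.2 kcal/mol in electronic energy between the minima at the two ends of the path at B3LYP-D3(BJ)/def2-SVP in the gas phase. We also have a reaction energy that comes to -44.4 kcal/mol in electronic energy between the minima at the two ends of the path at ωB97M-V/def2-TZVP//B3LYP-D3(BJ)/def2-SVP in the gas phase.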